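Notes to self on a pair of allyl vinyl ethers that rearrange through a boat-shaped ring of six reacting atoms. Start with the drawings. The hydrogen member is `[CH2:3]=[CH:2][CH2:1][O:8][CH:7]=[CH2:9]`, and the trifluoromethyl member is `FC(F)(F)[C:7]([O:8][CH2:1][CH:2]=[CH2:3])=[CH2:9]`. In each, O8 links the allyl methylene C1 to the vinyl carbon C7, and C7 is double-bonded to the methylene end C9. At the other end of the chain, C2 is double-bonded to the terminal C3. To reach the product `[CH2:3]([CH:2]=[CH2:1])[CH2:9][CH:7]=[O:8]`, C9-C3 forms and O8-C1 breaks. The group that varies stands on C7. C7 is bonded to both O8 and C9, each of which takes part in one of those two bonds. C7 itself becomes the carbonyl carbon of the product.

What would one say from the structures alone? The forecaster reasoned that the group on C7 would act through electrons and not through its size. It pictured a transition state with the carbon-oxygen bond further gone than the new carbon-carbon bond is made, so that the vinyloxy part would carry partial negative charge and the allyl part would carry partial positive character. The forecaster argued that a trifluoromethyl group on C7 would steady this negative charge by induction. It thought that the group might also hurt the forming carbonyl and the starting vinyl ether, but it expected the effect at the transition state to outweigh that. The forecaster expected the trifluoromethyl member to have the lower barrier, by a clear margin.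

A convention to fix at this point: unless something else is named, an energy here is an electronic energy at ωB97M-V/def2-TZVP on geometries from B3LYP-D3(BJ)/def2-SVP in the gas phase, and a barrier is counted from the reactant at its lowest located minimum. On the question of which member, the blind forecast that the trifluoromethyl member would have the lower barrier holds: the barrier in electronic energy above the reactant at its lowest located minimum at ωB97M-V/def2-TZVP//B3LYP-D3(BJ)/def2-SVP in the gas phase for the hydrogen member, 38.3 kcal/mol, is higher than that for the trifluoromethyl member, 33.5 kcal/mol. For the size of the gap itself, the blind forecast of 2.0 kcal/mol for the gap by which the trifluoromethyl member would lie below the other, both barriers taken in electronic energy above the reactant at its lowest located minimum at ωB97M-V/def2-TZVP//B3LYP-D3(BJ)/def2-SVP in the gas phase, came out 2.8 kcal/mol too small. Stated directly from one member to the other, the barrier in electronic energy above the reactant at its lowest located minimum at ωB97M-V/def2-TZVP//B3LYP-D3(BJ)/def2-SVP in the gas phase of the trifluoromethyl member lies 4.8 kcal/mol below that of the hydrogen member.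

Now the two saddle points, bond by bond. One definition is needed: by bond order is meant the Wiberg bond order in the IAO basis, at B3LYP-D3(BJ)/def2-SVP. The varied group stands next to O8. The bond to ask about at the start is O8-C1, set against C9-C3. The calculation finds that at the transition state of the hydrogen member, C9-C3 is less advanced than O8-C1. With the other group on C7, O8-C1 is further along than C9-C3 at the transition state of the trifluoromethyl member. As to where the saddle points lie along the path, the transition state is central in both members. Setting the geometries side by side, the two members are about the same in the C9-C3 distance, the O8-C1 distance, the mean share of their change in bond order that the two forming and breaking bonds have made and the synchronicity, all at the transition state.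

Where does the step end? According to the computed energies of the two sides, the reaction energy in electronic energy between the separate, relaxed molecules of the two sides at ωB97M-V/def2-TZVP//B3LYP-D3(BJ)/def2-SVP in the gas phase for the hydrogen member, -17.5 kcal/mol, and that for the trifluoromethyl member, -17.3 kcal/mol, are about the same.

A check at the geometry's own level to close: the barrier in electronic energy above the reactant at its lowest located minimum at B3LYP-D3(BJ)/def2-SVP in the gas phase for the hydrogen member, 32.7 kcal/mol, is higher than that for the trifluoromethyl member, 27.5 kcal/mol.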